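What is the barrier of this step, and how much does its height depend on the level of theory?

Let's read the structures together, starting from the step as drawn: `N=[C:9]=[CH2:1].C=C(C)[C:8](=C)[NH2:2]>>[H]/N=[C:9](/[CH2:1][C:8](=C)C(=C)C)[NH2:2]`. On the left, C9 stands between a nitrogen that carries one hydrogen and the methylene carbon C1, with a double bond to each. In the other molecule, C8 carries the amino group, whose nitrogen is N2, along with a methylene end and a neighbouring carbon that has its own methyl group and methylene end. On the right, N2 sits on C9, and C1 has become a methylene link between C9 and C8.

Now list the changes. C1-C8 is a new bond, C9-N2 is a new bond, C8-N2 breaks, and C1-C9 drops to a single bond. The amino group has thus changed carbons within this one step. At the saddle point, the reacting atoms form a ring of four atoms.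

That saddle point and the minima on both sides were optimised at B3LYP-D3(BJ)/def2-SVP. Every other level is a single point on those geometries. You can ask three things. How high is the barrier at the geometry's own level? What do the other levels give for this saddle point? And how large is each shift against the geometry's own level?

One convention comes in here: energies are given in electronic energy at B3LYP-D3(BJ)/def2-SVP in the gas phase, unless something else is named, and a barrier is counted from the separated molecules. For the geometry's own level, the calculation arrives at a barrier of 57.1 kcal/mol in electronic energy above the separated molecules at B3LYP-D3(BJ)/def2-SVP in the gas phase.

Now the other levels, one by one. With the dispersion term taken away, those geometries give a barrier of 64.0 kcal/mol in electronic energy above the separated molecules at B3LYP/def2-SVP//B3LYP-D3(BJ)/def2-SVP in the gas phase. The next single point yields a barrier of 60.5 kcal/mol in electronic energy above the separated molecules at M06-2X/def2-TZVP//B3LYP-D3(BJ)/def2-SVP in the gas phase. The last of them brings a barrier of 59.0 kcal/mol in electronic energy above the separated molecules at ωB97M-V/def2-TZVP//B3LYP-D3(BJ)/def2-SVP in the gas phase.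

Next, the shifts, in the same order. Start with the dispersion term: at B3LYP-D3(BJ)/def2-SVP, in electronic energy, the D3(BJ) dispersion term lowers the barrier, counted from the separated molecules, by 6.9 kcal/mol. Then come the two single points in the other basis set. For the first of these, going from B3LYP-D3(BJ)/def2-SVP to M06-2X/def2-TZVP//B3LYP-D3(BJ)/def2-SVP, in electronic energy in the gas phase, raises the barrier, counted from the separated molecules, by 3.4 kcal/mol. For the second, going from B3LYP-D3(BJ)/def2-SVP to ωB97M-V/def2-TZVP//B3LYP-D3(BJ)/def2-SVP, in electronic energy in the gas phase, raises the barrier, counted from the separated molecules, by 1.9 kcal/mol.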